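`[N-:5]=[N+:7]=[O:1].CC(C)(C)[CH:3]=[C:4](C)C`

Bonds have to be made and changed among the labelled atoms O1, N5, N7, C3 and C4 of `[N-:5]=[N+:7]=[O:1].CC(C)(C)[CH:3]=[C:4](C)C>>CC(C)(C)[C@H:3]1[N:5]=[N:7][O:1][C:4]1(C)C`. The step drawn here, read from left to right, is a 1,3-dipolar cycloaddition of nitrous oxide to an alkene. Nitrous oxide is a chain of three atoms: N5 stands at one end with a formal negative charge, N7 in the middle with a formal positive charge, and O1 at the other end, and N7 is drawn with a double bond to each neighbour. The alkene has its double bond between C3 and C4. C3 bears one hydrogen and a tert-butyl group; C4 bears two methyl groups and no hydrogen. Two bonds form, O1-C4 and N5-C3, joining the ends of the chain to the two alkene carbons. O1-N7 drops to a single bond, and C4-C3 drops to a single bond. The product is a five-membered ring with no formal charge, in which C3 bears its hydrogen, its tert-butyl group and N5, and C4 bears its two methyl groups and O1. In this class two molecules meet at the saddle point; its barriers here are measured from the separated molecules, at B3LYP-D3(BJ)/def2-SVP, gas phase, on that level's own geometries and harmonic frequencies. The zero-point energy is the vibrational energy left at absolute zero; the saddle point's share less the starting point's is added to the electronic barrier. This step's correction, +1.0 kcal/mol, is the barrier with zero-point energy, 22.9 kcal/mol, less the electronic barrier, 21.9 kcal/mol. The median of the corrections over 284 counted steps of this class is +1.0 kcal/mol; between +0.7 kcal/mol and +1.2 kcal/mol lie four of five; the step told here lies inside that range. For a further step of the class: its electronic barrier plus 1.0 kcal/mol, margin 0.3 kcal/mol: enough in at least four of five counted steps. Applied here the rule yields 22.9 kcal/mol, the calculation 22.9 kcal/mol; that leaves 0.0 kcal/mol, which is inside the margin.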